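The bonds to be made and broken are named by the labels in `CCC(=O)c1ccc(-[c:9]2[n:7][n:2][n:6](C)[n:4]2)cc1>>CCC(=O)c1ccc([C:9]#[N+:4][N-:6]C)cc1.[N:7]#[N:2]`: C9-N7 and N6-N2 break, and C9-N4 and N2-N7 end as triple bonds. The step drawn here, read from left to right, is a loss of dinitrogen from a 2,5-disubstituted tetrazole to a nitrile imine.

One molecule stands on the left of the arrow and two stand on the right. The reactant holds a five-membered ring of one carbon and four nitrogens, with a benzene ring attached to that carbon. Walking round the tetrazole from its carbon, the labels run C9, N7, N2, N6, N4 and back to C9. C9 bears the benzene ring. N6 bears a methyl group. N7, N2 and N4 bear no substituent. On the benzene ring, para to C9, stands a propanoyl group, so the molecule is also an ethyl aryl ketone, and its carbonyl carbon is bonded directly to the benzene ring. That ketone lies outside the labelled atoms and is drawn the same on both sides of the arrow.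

The two breaking bonds flank the pair N7 and N2 within the ring: C9-N7 on one side, N6-N2 on the other. Cutting both sets that pair free, and it leaves as dinitrogen, the second product, in which N2-N7 is the triple bond. The atoms left behind, C9, N4 and N6, make up an open chain in the other product, the nitrile imine `CCC(=O)c1ccc([C:9]#[N+:4][N-:6]C)cc1`. In the tetrazole C9 and N4 are ring neighbours, and in the nitrile imine C9-N4 is drawn as a triple bond. The formal charges of that product stand on its two nitrogens, the positive one on N4 and the negative one on N6. The substituents stay where they were: the benzene ring with its propanoyl group remains on C9, at one end of the chain, and the methyl group remains on N6, at the other end. Every atom of the reactant is found again in one of the two products, and the whole change is confined to the tetrazole ring.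

Energies are electronic, at B3LYP-D3(BJ)/def2-SVP in the gas phase, counted from the minimum at the reactant end of the path; how far a bond has come means the share made of its change in Wiberg bond order between the path's two ends. 43.9 kcal/mol up to the saddle point, +24.9 kcal/mol from end to end of the path. The saddle point in numbers: C9-N7 1.82 Å (bond order 0.50) and N6-N2 2.19 Å (bond order 0.31). 70%: so far, on the mean, the two breaking bonds have come at the saddle point; over 215 steps of the class, computed alike, the median is 68%, and the middle eight tenths run from 67% to 70%: this step lies at the upper edge of that span, within a point of its end. Halved at the median of their reaction energies, +18.9 kcal/mol, these steps show a median of 68% at the saddle points of the less uphill half and of 68% in the other half: within a point of each other: in this class the two halves do not part; this step is of the more uphill half. Three classes computed alike, in the order of their median reaction energies, each with that median and with the median of how far the bonds have come at its saddle points: 1,474 steps of the kind a 1,3-dipolar cycloaddition of a nitrile oxide to an alkene: -34.6 kcal/mol, 26%; 32 steps of the kind a 1,3-shift of boron from carbon to oxygen in an alpha-boryl ketone: -14.0 kcal/mol, 52%; this step's own class, 215 steps: +18.9 kcal/mol, 68%. On a next step of this step's class allow for 2 points to either side of the class's median: eight of ten or more of its steps lie within that. At the more reliable ωB97M-V/def2-TZVP the median reaction energy for the 1,3-dipolar cycloaddition of a nitrile oxide to an alkene would be about -45 kcal/mol in place of -34.6 kcal/mol.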